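Read the drawing for the groups on the reacting atoms: `C#[C:5][CH2:7][OH:1].C=[C:9]=[O:4]>>[O:1]=[CH2:7].C#[C:5][C:9](=C)[OH:4]`. In this step, as in every member of its class, a carbon-carbon bond forms, a hydrogen-oxygen bond forms, a carbon-carbon bond breaks, a hydrogen-oxygen bond breaks, a carbon-oxygen single bond becomes a double bond and a carbon-oxygen double bond becomes a single bond; the members are steps that start from two molecules, all from a public data set and recomputed here. The sorting looks at the changing bonds and at which of them share an atom, at nothing beyond in the molecules; the members hold up to 10 non-hydrogen atoms.

One molecule, `C#[C:5][CH2:7][OH:1]`, is propargyl alcohol, a three-carbon chain with a terminal alkyne at one end and a hydroxyl group at the other. C5 is the inner carbon of the triple bond and carries a single bond to the methylene carbon C7. C7 bears two hydrogens and O1, and O1 bears H1, the hydroxyl hydrogen. The other molecule, `C=[C:9]=[O:4]`, is ketene. Its central carbon C9 carries no hydrogen: it has a double bond to a methylene end on one side and a double bond to O4 on the other, and O4 is bound to nothing else. Two bonds break in the alcohol: C7-C5 breaks and O1-H1 breaks. Two new bonds reach the ketene: C5-C9 forms and H1-O4 forms. C7-O1 rises to a double bond, and C9-O4 drops to a single bond. At the saddle point C5, C7, O1, H1, O4 and C9 form a ring of six atoms. The products are formaldehyde, `C=O`, and the enol `C#[C:5][C:9](=C)[OH:4]`, in which C9 bears the alkynyl group, a hydroxyl group and its methylene end.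

Electronic energies in the gas phase, barriers from the separated molecules; both levels on geometries from B3LYP-D3(BJ)/def2-SVP. 42.7 kcal/mol at M06-2X/def2-TZVP, 43.2 kcal/mol at ωB97M-V/def2-TZVP: this step's barrier moves by +0.5 kcal/mol between the two. Eight of ten of the 119 steps of its class computed alike show a move between -0.2 kcal/mol and +2.2 kcal/mol, with a median of +1.4 kcal/mol: this step lies inside that span. Here the allowance outweighs the class's median move, +1.4 kcal/mol; for a next step of this class computed alike, add the class's median to its barrier at M06-2X/def2-TZVP and allow 1.6 kcal/mol either way for the barrier at ωB97M-V/def2-TZVP: in the class itself that held for eight of ten or more of the steps. With nothing added this step's barriers at M06-2X/def2-TZVP and at ωB97M-V/def2-TZVP lie 0.5 kcal/mol apart; adding the median gives 44.1 kcal/mol and leaves 0.9 kcal/mol: within the allowance; here the barrier at M06-2X/def2-TZVP taken as it is lies nearer than the sum. The 119 steps counted include this step.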